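`CC(C)[N:4]=[N+:7]=[N-:5].c1coc([C:1]#[CH:2])c1`

Let us look at what sits on the reacting atoms in the drawing. N4 of the azide carries an isopropyl group, C1 of the alkyne carries a furan ring, and C2 has a hydrogen: `CC(C)[N:4]=[N+:7]=[N-:5].c1coc([C:1]#[CH:2])c1>>CC(C)[n:4]1[n:7][n:5][cH:2][c:1]1-c1ccco1`. The azide is a chain of three nitrogens, N4, N7 and N5, with a formal plus on N7 and a formal minus on N5. We draw two new bonds, N4-C1 and N5-C2, so the isopropyl group and the furan ring end up on neighbouring ring atoms. Counting around the product, we find a ring of five atoms: N4, N7, N5, C2 and C1.

The step drawn here, read from left to right, is a 1,3-dipolar cycloaddition of an azide to an alkyne.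

What should this cost, working from the drawing alone? The forecaster reasoned that neither partner was strongly activated. It thought that the isopropyl group beside the furan ring would push the barrier up further. And what should the step release? The forecaster reasoned that two pi bonds would be traded for two sigma bonds in a new triazole ring. It expected a strongly negative reaction energy, somewhat reduced by the adjacent isopropyl and furan groups.

Now we need common ground for the numbers. Here the level is ωB97M-V/def2-TZVP//B3LYP-D3(BJ)/def2-SVP in the gas phase, energies are told in electronic energy and a barrier is measured from the separated molecules, save where something else is named. The calculation gives a barrier of 18.3 kcal/mol above the separated molecules, in electronic energy at ωB97M-V/def2-TZVP//B3LYP-D3(BJ)/def2-SVP in the gas phase. The blind forecast of 27.0 kcal/mol for the barrier in electronic energy above the separated molecules at ωB97M-V/def2-TZVP//B3LYP-D3(BJ)/def2-SVP in the gas phase turned out 8.7 kcal/mol too high.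

Let us keep the same saddle point and move the zero. Starting from the minimum at the reactant end of the path, we count a barrier of 22.0 kcal/mol above the complex of the two partners, in electronic energy at ωB97M-V/def2-TZVP//B3LYP-D3(BJ)/def2-SVP in the gas phase. The level of the geometries has two zeros of its own, and counted from the complex of the two partners the barrier in electronic energy at B3LYP-D3(BJ)/def2-SVP in the gas phase is 5.7 kcal/mol higher than counted from the separated molecules. The depth of the complex is no sharp number here: in a double-zeta basis close partners borrow each other's basis functions, and that lowers both the complex and the transition state by a few kcal/mol against the separated molecules.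

Next we hold the geometries still and change the level. On the geometries optimised at B3LYP-D3(BJ)/def2-SVP, the saddle point's and those of the minima on both sides, the barrier in electronic energy above the separated molecules in the gas phase comes to 11.9 kcal/mol at B3LYP-D3(BJ)/def2-SVP, 18.3 kcal/mol at M06-2X/6-311+G(d,p), 15.7 kcal/mol at PBE0-D3(BJ)/def2-TZVP, 15.9 kcal/mol at ωB97X-D/def2-SVP and 18.3 kcal/mol at ωB97M-V/def2-TZVP. Each of these can be set against the geometry's own level. Going from B3LYP-D3(BJ)/def2-SVP to M06-2X/6-311+G(d,p)//B3LYP-D3(BJ)/def2-SVP, in electronic energy in the gas phase, raises the barrier, counted from the separated molecules, by 6.4 kcal/mol. Likewise, going from B3LYP-D3(BJ)/def2-SVP to PBE0-D3(BJ)/def2-TZVP//B3LYP-D3(BJ)/def2-SVP, in electronic energy in the gas phase, raises the barrier, counted from the separated molecules, by 3.8 kcal/mol. And going from B3LYP-D3(BJ)/def2-SVP to ωB97X-D/def2-SVP//B3LYP-D3(BJ)/def2-SVP, in electronic energy in the gas phase, raises the barrier, counted from the separated molecules, by 4.0 kcal/mol.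

That leaves the far end of the path, the ring with its two neighbouring groups in place. The calculation finds a reaction energy that comes to -75.0 kcal/mol between the separate, relaxed molecules of the two sides, in electronic energy at ωB97M-V/def2-TZVP//B3LYP-D3(BJ)/def2-SVP in the gas phase. On that count, the blind forecast of -60.0 kcal/mol for the reaction energy in electronic energy between the separate, relaxed molecules of the two sides at ωB97M-V/def2-TZVP//B3LYP-D3(BJ)/def2-SVP in the gas phase turned out 15.0 kcal/mol too high. The path shows a reaction energy that comes to -71.3 kcal/mol between the minima at the two ends of the path, in electronic energy at ωB97M-V/def2-TZVP//B3LYP-D3(BJ)/def2-SVP in the gas phase. The geometry's own level gives a reaction energy that comes to -69.7 kcal/mol between the minima at the two ends of the path, in electronic energy at B3LYP-D3(BJ)/def2-SVP in the gas phase.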